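`[CH2:6]=[S+:3][O-:7].O=C(c1ccco1)[CH:4]=[CH2:2]`

The ring in which the bonds change has five atoms, C6, S3 and O7 from one molecule and C4 and C2 from the other, in the reaction `[CH2:6]=[S+:3][O-:7].O=C(c1ccco1)[CH:4]=[CH2:2]>>O=C(c1ccco1)[C@H:4]1[CH2:6][S:3][O:7][CH2:2]1`. The step drawn here, read from left to right, is a 1,3-dipolar cycloaddition of a sulfine (a thiocarbonyl oxide) to an alkene. On the left stands the sulfine `[CH2:6]=[S+:3][O-:7]`, a three-atom unit with the methylene carbon C6 double-bonded to S3 and with O7 on the sulfur; S3 carries a formal plus charge and O7 a formal minus charge. Beside it stands the alkene `O=C(c1ccco1)[CH:4]=[CH2:2]`, a vinyl ketone with a furan ring on the carbonyl carbon. The carbonyl carbon is attached at C4, and C2 is the methylene end of the C4-C2 double bond. On the right stands a single molecule, `O=C(c1ccco1)[C@H:4]1[CH2:6][S:3][O:7][CH2:2]1`. Two bonds form, and a synthetic chemist reads the regiochemistry straight off the drawing: C6-C4 joins the carbon end of the sulfine to the alkene carbon bearing the carbonyl group, and O7-C2 joins the oxygen end to the methylene end. C6-S3 drops to a single bond. C4-C2 drops to a single bond. In the product, S3 and O7 stand side by side in the ring, and neither carries a formal charge. C4, now a ring carbon, bears the furan ketone group and one hydrogen, and it is a stereocentre drawn with one definite configuration. Throughout this class two molecules become one; both reaction energies are differences between the separate, relaxed molecules of the two sides, product side less reactant side; the geometries, the harmonic frequencies and the energies all come from one level, B3LYP-D3(BJ)/def2-SVP in the gas phase. For this step the calculation gives a reaction energy of -43.9 kcal/mol in electronic energy and of -38.8 kcal/mol with zero-point energy: its correction is +5.1 kcal/mol. Every vibration keeps some energy even at absolute zero, its zero-point energy; where two molecules join, part of their translation and rotation turns into new vibrations, which add to the product side's zero-point energy. Whatever the class, over 22,029 computed steps in which two molecules become one, the largest with 28 non-hydrogen atoms, the corrections centre on a median of +4.5 kcal/mol, with four in five between +3.4 kcal/mol and +5.6 kcal/mol; a step of an unknown class can go by this: add 4.5 kcal/mol to its electronic reaction energy, give or take 1.1 kcal/mol. That count is mostly of cycloadditions, though, and a whole class of any kind can lie outside its margin. For the 512 steps counted in this class alone the correction has a median of +4.7 kcal/mol and spans +4.3 kcal/mol to +5.1 kcal/mol in four cases of five; this step lies at the upper end of that range. The class's rule gives a further step's reaction energy with zero-point energy as its electronic reaction energy plus 4.7 kcal/mol, give or take 0.4 kcal/mol, as far as that range reaches from the median; a margin here is on the correction alone, not on the reaction energy's own accuracy. Here the rule by the count of molecules yields -39.4 kcal/mol and the calculation -38.8 kcal/mol: a gap of 0.6 kcal/mol, inside that rule's margin of 1.1 kcal/mol. The class's rule on this step: -43.9 kcal/mol plus 4.7 kcal/mol gives -39.2 kcal/mol, 0.4 kcal/mol from the computed -38.8 kcal/mol, inside the class's margin of 0.4 kcal/mol; of the two the class's rule lands nearer. The def2-SVP basis is too small for the bonds of oxidised sulfur. On the same geometries the more reliable ωB97M-V/def2-TZVP gives this step an electronic reaction energy of -35.1 kcal/mol.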